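Start with what you can read off the drawing, `COC(=O)[C:4]#[N+:5][N-:7]C.C[Si](C)(C)[C:6]#[CH:1]>>COC(=O)[c:4]1[n:5][n:7](C)[c:6]([Si](C)(C)C)[cH:1]1`: the ester group sits on C4, a methyl group on N7, the trimethylsilyl group on C6 and a hydrogen on C1. Which bonds must form? C4-C1 forms and N7-C6 forms, so two bonds close a ring of five atoms. The step drawn here, read from left to right, is a 1,3-dipolar cycloaddition of a nitrile imine to an alkyne.

How high should the climb be? The forecaster reasoned that a nitrile imine was a reactive dipole with little stabilization to lose. The forecaster thought that the trimethylsilyl group beside the methyl group on N7 would add to the barrier. And the end point? The forecaster reasoned that a triple bond and a linear dipole would give way to two new sigma bonds in a pyrazole ring. It expected a strongly exothermic step. It thought the silyl and ester groups would change that only marginally.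

Now to the calculation. Energies are given in electronic energy at ωB97M-V/def2-TZVP//B3LYP-D3(BJ)/def2-SVP in the gas phase, unless something else is named, and a barrier is counted from the separated molecules. What does the saddle point cost? The calculation gives a barrier in electronic energy above the separated molecules at ωB97M-V/def2-TZVP//B3LYP-D3(BJ)/def2-SVP in the gas phase that comes to 5.9 kcal/mol. The blind forecast of 14.0 kcal/mol for the barrier in electronic energy above the separated molecules at ωB97M-V/def2-TZVP//B3LYP-D3(BJ)/def2-SVP in the gas phase lies 8.1 kcal/mol over the calculated value.

What happens when you add zero-point energy? You then read a barrier in electronic energy with zero-point energy above the separated molecules at ωB97M-V/def2-TZVP//B3LYP-D3(BJ)/def2-SVP in the gas phase that comes to 6.5 kcal/mol. Going from electronic energy to electronic energy with zero-point energy at B3LYP-D3(BJ)/def2-SVP in the gas phase moves the barrier, counted from the separated molecules, by 0.6 kcal/mol, which counts as about the same.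

The enthalpy of activation is the difference in enthalpy between the saddle point and the separated molecules, which is the electronic energy difference plus the zero-point and thermal terms. That quantity comes out as a barrier in enthalpy above the separated molecules at ωB97M-V/def2-TZVP//B3LYP-D3(BJ)/def2-SVP in the gas phase that comes to 6.2 kcal/mol. Going from electronic energy to enthalpy at B3LYP-D3(BJ)/def2-SVP in the gas phase moves the barrier, counted from the separated molecules, by 0.3 kcal/mol, which counts as about the same.

Now you turn to free energy. With every mode treated as harmonic, you have a barrier in free energy (harmonic, 1 atm) above the separated molecules at ωB97M-V/def2-TZVP//B3LYP-D3(BJ)/def2-SVP in the gas phase that comes to 18.9 kcal/mol. Going from electronic energy to free energy (harmonic, 1 atm) at B3LYP-D3(BJ)/def2-SVP in the gas phase raises the barrier, counted from the separated molecules, by 13.0 kcal/mol. And the low modes? Their treatment gives you a barrier in free energy (low modes after Grimme, 1 atm) above the separated molecules at ωB97M-V/def2-TZVP//B3LYP-D3(BJ)/def2-SVP in the gas phase that comes to 19.6 kcal/mol. Last comes the standard state. For the harmonic treatment you find a barrier in free energy (harmonic, 1 M) above the separated molecules at ωB97M-V/def2-TZVP//B3LYP-D3(BJ)/def2-SVP in the gas phase that comes to 17.1 kcal/mol. For the low-mode treatment you find a barrier in free energy (low modes after Grimme, 1 M) above the separated molecules at ωB97M-V/def2-TZVP//B3LYP-D3(BJ)/def2-SVP in the gas phase that comes to 17.7 kcal/mol.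

Where does the step lead? The separated molecules give a -109.8 kcal/mol reaction energy in electronic energy between the separate, relaxed molecules of the two sides at ωB97M-V/def2-TZVP//B3LYP-D3(BJ)/def2-SVP in the gas phase. The blind forecast of -68.0 kcal/mol for the reaction energy in electronic energy between the separate, relaxed molecules of the two sides at ωB97M-V/def2-TZVP//B3LYP-D3(BJ)/def2-SVP in the gas phase lies 41.8 kcal/mol over the calculated value. The path itself ends on a -105.1 kcal/mol reaction energy in electronic energy between the minima at the two ends of the path at ωB97M-V/def2-TZVP//B3LYP-D3(BJ)/def2-SVP in the gas phase. The same minima show a -101.5 kcal/mol reaction energy in electronic energy between the minima at the two ends of the path at B3LYP-D3(BJ)/def2-SVP in the gas phase.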